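`C[C@@H:9]([CH:3]=O)[C@:8]1(C)O[CH2:1]1`

The forecaster thought first of a formyl group that would shift from C9 to C1 while the three-membered ring opens. For my own reference, the reaction is `C[C@@H:9]([CH:3]=O)[C@:8]1(C)O[CH2:1]1>>C/[CH:9]=[C:8](/C)O[CH2:1][CH:3]=O`, reactant `C[C@@H](C=O)[C@@]1(C)CO1`, product `C/C=C(/C)OCC=O`.

What the drawings say. In the reactant C1 and C8 sit in a three-membered ring with the oxygen, and C9, next to C8, carries the formyl carbon C3 and a methyl group. Between reactant and product C1-C8 breaks and C3-C9 breaks, while C1-C3 forms. C8-C9 rises to a double bond. The oxygen stays bonded to both C8 and C1, so the product is an open chain in which the oxygen links the new alkene carbon C8 to C1. The four reacting atoms C1, C3, C9 and C8 make a four-membered ring at the transition state.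

Now the forecast. The forecaster reasoned that two sigma bonds are exchanged for one sigma bond and one pi bond, a four-electron affair. It reasoned that such an exchange would find no good orbital overlap in a geometry within reach of the small ring. The transition state was therefore expected to have the formyl carbon largely detached from C9 and only weakly bound to C1. The forecaster thought that opening the small ring would help, and that the methyl groups on C8 and C9 would support the developing double bond. It judged that neither would be enough to make the step cheap, so it expected a costly climb. On geometry, the forecaster pictured C3 roughly between its old and new partners. C3-C9 was expected to be stretched a good deal, and C1-C3 was expected to be somewhat longer still. The forecaster argued that C1-C8 would have to stretch considerably for C1 to accept the migrating group. The transition state should thus be balanced between the two sides, that is, central.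

Now the calculation, geometry of the four-membered ring to begin with. The saddle point shows lengths of 1.95 Å for C1-C8 and 1.64 Å for C3-C9 and 1.97 Å for C1-C3 at the transition state. Around the formyl carbon: C3-C9 at the transition state, 1.64 Å, is shorter than C1-C3, 1.97 Å.

A convention to note for the bonding numbers: bond orders are Wiberg bond orders in the IAO basis and charges are IAO charges, at B3LYP-D3(BJ)/def2-SVP on the data set's geometries. The calculation gives a bond order of 0.26 for C1-C8 at the transition state, a bond order of 0.75 for C3-C9 and a bond order of 0.52 for C1-C3. For the fourth side of the ring it gives a bond order of 1.09 for C8-C9. On how far each breaking bond has come: C1-C8 has made 74% of its change in bond order, and C3-C9 has made 23% of its change in bond order. For the forming bond, C1-C3 has made 53% of its change in bond order. Over the set, the three forming and breaking bonds have made 50% of their change in bond order on average. The charges on the two carbons of the ring bond that breaks come out as a charge of -0.17 e on C1 and a charge of 0.39 e on C8.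

Next question: how high is the climb? Convention for that: energies are given in electronic energy at B3LYP-D3/TZVP in the gas phase, unless something else is named, and a barrier is counted from the reactant as the data set optimised it on its own. The RGD1 data set gives the energies, at B3LYP-D3/TZVP; ours, on the set's geometries, are the bond orders and charges, at B3LYP-D3(BJ)/def2-SVP; the set assigned the saddle point to this reaction with a trained classifier, and it reports no path followed from it at a DFT level. The data set lists this step in the opposite direction: the side told here as the reactant is the one that it lists as the product, and the barrier told here is counted from the data set's own energies of the saddle point and of that side. The calculation gives a barrier of 61.9 kcal/mol in electronic energy at B3LYP-D3/TZVP in the gas phase (above the reactant as the data set optimised it on its own). Between the two sides it gives a -3.4 kcal/mol reaction energy in electronic energy at B3LYP-D3/TZVP in the gas phase (between the molecules of the two sides, each as the data set optimised it on its own). The way back has a reverse barrier in electronic energy at B3LYP-D3/TZVP in the gas phase (above the product as the data set optimised it on its own) that comes to 65.2 kcal/mol.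

Verdicts, item by item. On the barrier: the blind forecast of 48.0 kcal/mol for the barrier in electronic energy at B3LYP-D3/TZVP in the gas phase (above the reactant as the data set optimised it on its own) was 13.9 kcal/mol too low. On the breaking bond at the formyl carbon: the blind forecast of 2.10 Å for C3-C9 at the transition state was 0.46 Å too long. On the forming bond: the forecast of 2.25 Å for C1-C3 was 0.28 Å too long. On the position of the saddle point: the blind forecast that the transition state would be central holds: the saddle point is central.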